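`CC[C:2]#[N+:6][CH2-:1].COC(=O)C[C:4]#[CH:3]>>CC[C:2]1=[N:6][CH2:1][C:4](CC(=O)OC)=[CH:3]1`

`[CH:2]#[N+:6][CH2-:1].COC(=O)C[C:4]#[CH:3]>>COC(=O)C[C:4]1=[CH:3][CH:2]=[N:6][CH2:1]1`

The two reactions drawn here belong to one class: read from left to right, each is a 1,3-dipolar cycloaddition of a nitrile ylide to an alkyne.

One thing separates the two drawings: the group on C2, an ethyl group in the ethyl member and a hydrogen atom in the hydrogen member. Each nitrile ylide is a three-atom chain: C1 is a methylene end with a formal negative charge, N6 carries a formal positive charge, and C2 is joined to N6 by a triple bond. The ethyl member and the hydrogen member share one alkyne partner. Its C3 end carries a hydrogen atom, and its C4 end carries a methylene group joined to a methyl ester. In both members two bonds form, C2-C3 and C1-C4, and no bond breaks. C3-C4, a triple bond in the alkyne, is a double bond in the product. C2 gains a bond, and the changed group sits directly on that reacting atom. Each product is a neutral five-membered ring made of C1, N6, C2, C3 and C4. The ring holds a carbon-nitrogen double bond, and C1 is now a ring methylene. The ester side chain stays on C4.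

One set of geometries, from the gas phase, serves both media; the two barriers have the same kind of zero: the separated molecules; a gap is called only where it is larger than 1.0 kcal/mol; every barrier below is an electronic energy at B3LYP-D3(BJ)/def2-SVP.

The barriers in the gas phase are 5.7 kcal/mol for the ethyl member and 5.7 kcal/mol for the hydrogen member: the two are the same to the tenth, too close to call.

In a conductor-like polarizable continuum model of toluene, the ethyl member has a barrier of 6.8 kcal/mol and the hydrogen member one of 7.9 kcal/mol, a gap of 1.1 kcal/mol with the ethyl member as the lower.

Going from the gas phase to the conductor-like model of toluene, the barrier of the ethyl member moves by +1.1 kcal/mol, that of the hydrogen member by +2.2 kcal/mol; taken as the hydrogen member's barrier less the ethyl member's, the gap is 0.0 kcal/mol in the gas phase and +1.1 kcal/mol in the conductor-like model of toluene, a move of 1.1 kcal/mol.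

Taking the counted pairs of the class together, 242 pairs of 245 reactions, the median size of a barrier's move is 1.0 kcal/mol, that of a gap's move 0.2 kcal/mol; 0.5 kcal/mol or less is the move of eight gaps in ten; taken over the 167 pairs whose gap is called in the gas phase: the same order in the conductor-like model of toluene in 159, the other order in none, too close to call in 8; the class's count takes in this pair too.

Turning to a further pair of the class, the gap in the conductor-like model of toluene is estimated as the gap in the gas phase, plus or minus 0.5 kcal/mol in eight cases of ten; the barriers themselves move at least twice as far: 1.0 kcal/mol in the median against 0.2 kcal/mol; none of these numbers says how accurate the continuum model is.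

Here the gap moves by 1.1 kcal/mol, which is beyond the allowance of 0.5 kcal/mol; too close to call in the gas phase, the pair's order is called in the conductor-like model of toluene: the ethyl member has the lower barrier.

How often such an estimate holds was counted on some computed cases of the class; for further cases it may hold less often.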